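A: Which bonds have to be made and which broken, atom by atom, in `O=S(=O)(c1ccccc1)[CH:9]=[N+:3]=[N-:1].FC(F)[C:4]#[CH:5]>>O=S(=O)(c1ccccc1)[C@H:9]1[N:3]=[N:1][C:4](C(F)F)=[CH:5]1`?

B: The bonds to make are C9-C5 and N1-C4. As drawn, from left to right, this step is a 1,3-dipolar cycloaddition of a diazo compound to an alkyne. Start on the left with the diazo compound. C9 carries one hydrogen and a sulfonyl group, whose sulfur holds two oxygens and a phenyl ring. C9 is doubly bonded to N3, and N3 is doubly bonded to the terminal nitrogen N1; N3 bears a formal positive charge and N1 a formal negative one. The second molecule is the alkyne, a chain of three carbons. C5 is its terminal carbon and carries one hydrogen. C4 is joined to C5 by the triple bond and carries the difluoromethyl group, a carbon with two fluorines and one hydrogen. On the right stands a single molecule, a ring of five atoms running C9, N3, N1, C4, C5. The new bond C9-C5 ties the diazo carbon to the terminal carbon of the alkyne, and the new bond N1-C4 ties the terminal nitrogen to the carbon with the difluoromethyl group. The drawing breaks no bond outright; what goes is multiple bonding. C9-N3 drops to a single bond, and C5-C4, triple on the left, stands as a double bond in the ring. The formal charges on N3 and N1 are gone from the product. C9 now has four different neighbours, namely hydrogen, sulfur, N3 and C5, and is drawn as a stereocentre.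

All energies are electronic energies in the gas phase; both levels are run on one set of geometries, from B3LYP-D3(BJ)/def2-SVP; a reaction energy is the difference between the separate, relaxed molecules of the two sides. For this step the calculation gives a reaction energy of -51.2 kcal/mol at B3LYP/def2-SVP and of -60.8 kcal/mol at B3LYP-D3(BJ)/def2-SVP: the reaction energy shifts by -9.6 kcal/mol. Within the class, over 479 counted steps, the median shift is -7.3 kcal/mol and eight of ten fall between -9.5 kcal/mol and -5.5 kcal/mol; this step is among those counted and lies under that span. Given a further step of the class, the class's rule gives that step's reaction energy at B3LYP-D3(BJ)/def2-SVP as the one at B3LYP/def2-SVP less 7.3 kcal/mol, with a margin of 2.2 kcal/mol (how far that span reaches from its median); it is the shift's spread that the margin measures: how near either level comes to the true value is another matter. This step by the rule: -51.2 kcal/mol less 7.3 kcal/mol comes to -58.5 kcal/mol; the calculation at B3LYP-D3(BJ)/def2-SVP has -60.8 kcal/mol, 2.3 kcal/mol away, outside the margin.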